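Worked from the drawing: `CS/[CH:9]=[CH:2]/[CH:7]=[CH2:8].Fc1cc(F)cc([CH:4]=[O:3])c1>>CS[C@@H:9]1[CH:2]=[CH:7][CH2:8][O:3][C@@H:4]1c1cc(F)cc(F)c1`. C9 carries the methylthio group and sits at one end of the chain C9, C2, C7, C8, while C8 is a bare methylene end. C4 is the aldehyde carbon, bonded to O3 and to an aryl ring with two fluorine atoms. Two bonds must form, C9-C4 and C8-O3, closing a six-membered ring in the product. C9-C2 drops to a single bond, C7-C8 drops to a single bond, C4-O3 drops to a single bond, and C2-C7 rises to a double bond. The step drawn here, read from left to right, is a hetero-Diels-Alder reaction of a diene with a heterodienophile.

The forecaster reasoned that a carbonyl without an acid would be a sluggish partner. It reasoned that the strong, polarized carbon-oxygen double bond would keep the barrier above that of an all-carbon partner. The forecaster expected the sulfur donor to trim that barrier. For the overall energy change, the forecaster reasoned that trading two double bonds for two single bonds should release energy. It expected lost conjugation at sulfur and at the carbonyl to trim that gain. It also expected the aryl and thioether groups to add some dispersion stabilization in the cyclic product.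

Now the energies. Unless something else is named, barriers are counted from the separated molecules and given in electronic energy, in the gas phase, at ωB97M-V/def2-TZVP//B3LYP-D3(BJ)/def2-SVP. The transition state is endo, its reacting atoms forming a ring of six atoms. Its bare electronic climb comes to a barrier of 23.3 kcal/mol in electronic energy above the separated molecules at ωB97M-V/def2-TZVP//B3LYP-D3(BJ)/def2-SVP in the gas phase. On the height of that climb: the blind forecast of 24.0 kcal/mol for the barrier in electronic energy above the separated molecules at ωB97M-V/def2-TZVP//B3LYP-D3(BJ)/def2-SVP in the gas phase proved 0.7 kcal/mol too high, which counts as a hit.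

Adding zero-point energy gives a barrier of 25.5 kcal/mol in electronic energy with zero-point energy above the separated molecules at ωB97M-V/def2-TZVP//B3LYP-D3(BJ)/def2-SVP in the gas phase. The enthalpy of activation is the enthalpy difference between the saddle point and the separated molecules, with vibrational and thermal terms added to the electronic energy. Its value here is a barrier of 24.4 kcal/mol in enthalpy above the separated molecules at ωB97M-V/def2-TZVP//B3LYP-D3(BJ)/def2-SVP in the gas phase. Moving to free energy gives a barrier of 40.3 kcal/mol in free energy (harmonic, 1 atm) above the separated molecules at ωB97M-V/def2-TZVP//B3LYP-D3(BJ)/def2-SVP in the gas phase. Treating the low modes differently gives a barrier of 40.8 kcal/mol in free energy (low modes after Grimme, 1 atm) above the separated molecules at ωB97M-V/def2-TZVP//B3LYP-D3(BJ)/def2-SVP in the gas phase. Changing the standard state gives a barrier of 38.4 kcal/mol in free energy (harmonic, 1 M) above the separated molecules at ωB97M-V/def2-TZVP//B3LYP-D3(BJ)/def2-SVP in the gas phase. With both changes, the count reaches a barrier of 38.9 kcal/mol in free energy (low modes after Grimme, 1 M) above the separated molecules at ωB97M-V/def2-TZVP//B3LYP-D3(BJ)/def2-SVP in the gas phase.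

Next, other methods on the same structures. Keeping the structures of the saddle point and of the minima on both sides as B3LYP-D3(BJ)/def2-SVP gave them, the barrier in electronic energy above the separated molecules in the gas phase is 16.2 kcal/mol at B3LYP-D3(BJ)/def2-SVP, 30.1 kcal/mol at B3LYP/6-31G(d), 21.8 kcal/mol at M06-2X/def2-TZVP and 23.3 kcal/mol at ωB97M-V/def2-TZVP. As a shift, going from B3LYP-D3(BJ)/def2-SVP to B3LYP/6-31G(d)//B3LYP-D3(BJ)/def2-SVP, in electronic energy in the gas phase, raises the barrier, counted from the separated molecules, by 13.9 kcal/mol. Likewise, going from B3LYP-D3(BJ)/def2-SVP to M06-2X/def2-TZVP//B3LYP-D3(BJ)/def2-SVP, in electronic energy in the gas phase, raises the barrier, counted from the separated molecules, by 5.6 kcal/mol.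

Solvent comes last. With one continuum model, the barrier, counted from the separated molecules, rises by 2.1 kcal/mol on the way from the gas phase into a conductor-like polarizable continuum model of acetonitrile, at B3LYP-D3(BJ)/def2-SVP, in electronic energy. With the other model of that solvent, the barrier, counted from the separated molecules, rises by 1.8 kcal/mol on the way from the gas phase into the SMD (solvation model based on density) continuum model of acetonitrile, at B3LYP-D3(BJ)/def2-SVP, in electronic energy. Changing the solvent, the barrier, counted from the separated molecules, rises by 1.1 kcal/mol on the way from the gas phase into a conductor-like polarizable continuum model of toluene, at B3LYP-D3(BJ)/def2-SVP, in electronic energy. With that solvent's other model, the barrier, counted from the separated molecules, rises by 1.5 kcal/mol on the way from the gas phase into the SMD (solvation model based on density) continuum model of toluene, at B3LYP-D3(BJ)/def2-SVP, in electronic energy.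

The step comes to a reaction energy of -21.9 kcal/mol in electronic energy between the separate, relaxed molecules of the two sides at ωB97M-V/def2-TZVP//B3LYP-D3(BJ)/def2-SVP in the gas phase. The blind forecast of -16.0 kcal/mol for the reaction energy in electronic energy between the separate, relaxed molecules of the two sides at ωB97M-V/def2-TZVP//B3LYP-D3(BJ)/def2-SVP in the gas phase proved 5.9 kcal/mol too high. The path has a reaction energy of -11.4 kcal/mol in electronic energy between the minima at the two ends of the path at ωB97M-V/def2-TZVP//B3LYP-D3(BJ)/def2-SVP in the gas phase. It also has a reaction energy of -6.5 kcal/mol in electronic energy between the minima at the two ends of the path at B3LYP-D3(BJ)/def2-SVP in the gas phase.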